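`[H]/N=C/[C:3](O)([C-:5]=[NH2+:6])[O:8]C`

Bonds first. C5-O8 forms. C3-O8 breaks. That is the whole of what is made and lost, so the methoxy oxygen O8 leaves one carbon and ends on the neighbouring one.

I write the reactant down: `[H]/N=C/[C:3](O)([C-:5]=[NH2+:6])[O:8]C`. C3 carries a hydroxyl group, the methoxy group through O8, the imine arm, and C5. C5 is drawn with a negative formal charge and a double bond to N6, which is drawn with a positive one. Now the product: `[H]/N=C/[C:3](O)=[C:5](/[O:8]C)[NH2:6]`. Here O8 sits on C5, N6 is a plain amino group, and C3 is joined to C5 by a double bond. So, going by the drawings, C5-N6 drops to a single bond and C5-C3 rises to a double bond. The formal charges are gone.

The shape next. C3, C5 and O8 are the three atoms that form the ring at the saddle point. N6 stands outside that ring, and so does its changing bond to C5.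

My questions. How does the path run, in how many stages? Where on it does the transition state lie? Which of the two oxygen bonds has come further there? How high is the climb?

I need conventions in place. On energies, barriers are counted from the minimum at the reactant end of the path; unless something else is named they are given in electronic energy, in the gas phase, at B3LYP-D3(BJ)/def2-SVP. On bonding, bond orders are Wiberg bond orders in the IAO basis.

Stages come up front, and the path runs in one stage. Good, no intermediate to look for. I walk along it.

I stop on the way up and look at O8 between its two carbons: at 25% of the stretch of the path in which the bonds change the electronic energy at B3LYP-D3(BJ)/def2-SVP in the gas phase is 21.6 kcal/mol above the minimum at the reactant end of the path, with C5-O8 at 1.96 Å (bond order 0.23), C3-O8 at 1.67 Å (0.68).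

Next thing to find is the top. In the calculation the transition state comes at 56% of the stretch of the path in which the bonds change. Judging its character is a separate matter, and judged by how far the bond changes have come, the transition state is late. Then the two oxygen bonds against each other at that place: C3-O8 is further along than C5-O8 at the transition state.

I want each bond's own marker along the stretch too. For the old bond, C3-O8 reaches half of its change at 43% of the stretch of the path in which the bonds change. For the new bond, C5-O8 reaches half of its change at 56% of that stretch.

Now I move past the top, toward the product end, and look at the same three atoms again. There, at 74% of the stretch of the path in which the bonds change the electronic energy at B3LYP-D3(BJ)/def2-SVP in the gas phase is 30.9 kcal/mol above the minimum at the reactant end of the path, with C5-O8 at 1.54 Å (bond order 0.79), C3-O8 at 2.14 Å (0.13).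

What remains is the height of the climb. The path's own top corresponds to a barrier of 36.8 kcal/mol in electronic energy above the minimum at the reactant end of the path at B3LYP-D3(BJ)/def2-SVP in the gas phase. A second energy evaluation on the same geometries yields a barrier of 41.3 kcal/mol in electronic energy above the minimum at the reactant end of the path at ωB97M-V/def2-TZVP//B3LYP-D3(BJ)/def2-SVP in the gas phase.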